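Student: How far does the barrier of this step move when I change the level of theory?

Tutor: Look at the bonds. The reaction is `C[C:2](N)=[N+:3]=[CH-:6].C[CH3:8]>>C[C:2](N)([N:3]=[CH2:6])[CH2:8]C`. In the ylide `C[C:2](N)=[N+:3]=[CH-:6]` the carbon C2 carries a methyl group and an amino group and is drawn doubly bonded to N3, which is drawn doubly bonded to C6. Ethane, `C[CH3:8]`, supplies the hydrogen H8 and the carbon C8. C6-H8 forms, C2-C8 forms, and C8-H8 breaks. C2-N3 drops to a single bond, as the product `C[C:2](N)([N:3]=[CH2:6])[CH2:8]C` shows. All of this happens in the same step. At the saddle point the reacting atoms C2, N3, C6, H8 and C8 form a ring of five atoms.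

The saddle point and the minima on both sides were optimised at B3LYP-D3(BJ)/def2-SVP in the gas phase. The other two levels are single points on those geometries. That leaves two questions. By how much does each change of level move the barrier, and in which direction? And how high is the barrier at each level?

A convention comes in here: barriers are counted from the separated molecules; unless something else is named they are given in electronic energy, in the gas phase, at B3LYP-D3(BJ)/def2-SVP.

Now the shifts, taking this same functional without its added term, and then the other functional with its own basis set. The calculation gives that going from B3LYP-D3(BJ)/def2-SVP to B3LYP/def2-SVP//B3LYP-D3(BJ)/def2-SVP, in electronic energy in the gas phase, raises the barrier, counted from the separated molecules, by 6.1 kcal/mol. It also gives that going from B3LYP-D3(BJ)/def2-SVP to ωB97M-V/def2-TZVP//B3LYP-D3(BJ)/def2-SVP, in electronic energy in the gas phase, raises the barrier, counted from the separated molecules, by 3.6 kcal/mol.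

Then the barriers themselves, beginning with the geometry's own level. There the calculation gives a barrier of 28.6 kcal/mol in electronic energy above the separated molecules at B3LYP-D3(BJ)/def2-SVP in the gas phase. The next level in the same order yields a barrier of 34.7 kcal/mol in electronic energy above the separated molecules at B3LYP/def2-SVP//B3LYP-D3(BJ)/def2-SVP in the gas phase. For the remaining level the calculation gives a barrier of 32.2 kcal/mol in electronic energy above the separated molecules at ωB97M-V/def2-TZVP//B3LYP-D3(BJ)/def2-SVP in the gas phase.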